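In `C/[N:1]=[N+:3](\C)[N-:4]C(=O)C(F)(F)F` a methyl group sits on N1 and a second methyl group on N3, which carries the formal positive charge. N4 carries the formal negative charge and a trifluoroacetyl group, whose carbonyl carbon stands next to N4 and whose other carbon bears three fluorines. The three nitrogens form a chain with N3 in the middle and with N1 and N4 at its two ends. In `FC(F)[C:6]#[CH:8]` a difluoromethyl group sits on C6, and C8 at the other end of the triple bond carries a hydrogen. The whole step is drawn as `C/[N:1]=[N+:3](\C)[N-:4]C(=O)C(F)(F)F.FC(F)[C:6]#[CH:8]>>C[N:1]1[N:3](C)[N:4](C(=O)C(F)(F)F)[C:6](C(F)F)=[CH:8]1`.

The step drawn here, read from left to right, is a 1,3-dipolar cycloaddition of an azimine to an alkyne.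

Reading the two sides against each other, two bonds form: N1-C8 and N4-C6. Each end of the nitrogen chain meets a different carbon of the triple bond, N1 the carbon with the hydrogen and N4 the carbon with the difluoromethyl group. The product holds a ring of five atoms, three nitrogens and two carbons. N1-N3 drops to a single bond. C8-C6, triple in the reactant, is drawn double in the ring. N3-N4 is drawn single on both sides. The product as drawn carries no formal charges, and every substituent stays on the atom that bore it.

What does the drawing leave open? It gives no shape of the path, so that question comes next. How many stages does the path have? The path has a single stage.

The next question concerns the two pairs of atoms to be joined, N1 with C8 and N4 with C6. Where do they stand near the start of the stretch in which the bonds change, and what is the energy there? Barriers are counted from the complex of the two partners; unless something else is named they are given in electronic energy, in the gas phase, at B3LYP-D3(BJ)/def2-SVP. Here, bond orders are Wiberg bond orders in the IAO basis and charges are IAO charges. In the calculation, at 3% of the stretch of the path in which the bonds change the electronic energy at B3LYP-D3(BJ)/def2-SVP in the gas phase is 6.2 kcal/mol above the complex of the two partners, with N1-C8 at 2.51 Å (bond order 0.08), N4-C6 at 2.61 Å (0.06).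

Where on this stretch does the transition state lie? The transition state comes at 43% of the stretch of the path in which the bonds change, and judged by how far the bond changes have come, the transition state is early.

How high is that saddle point? The step has a 12.6 kcal/mol barrier in electronic energy above the complex of the two partners at B3LYP-D3(BJ)/def2-SVP in the gas phase. Beside it stands a 15.5 kcal/mol barrier in electronic energy above the complex of the two partners at ωB97M-V/def2-TZVP//B3LYP-D3(BJ)/def2-SVP in the gas phase.

Where does each new bond reach the midpoint of its change? N1-C8 is half changed at 55% of the stretch of the path in which the bonds change, and N4-C6 is half changed at 62% of that stretch.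

What do the two new bonds look like beyond the transition state, and what is the energy at that place? The same two pairs of atoms are the ones to read again. There, at 74% of the stretch of the path in which the bonds change the electronic energy at B3LYP-D3(BJ)/def2-SVP in the gas phase is 4.2 kcal/mol below the complex of the two partners, with N1-C8 at 1.68 Å (bond order 0.86), N4-C6 at 1.88 Å (0.65). The point at 74% of that stretch is not the path's end: its energy stands 55.1 kcal/mol above the minimum at the product end of the path. The step has a -59.3 kcal/mol reaction energy in electronic energy between the minima at the two ends of the path at B3LYP-D3(BJ)/def2-SVP in the gas phase.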